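The groups beside the reacting atoms can be read directly from the drawing: `CCC(=O)/[CH:5]=[CH:7]/[CH2:1][B:6](OC)OC>>CCC(=O)[C@H:5]([CH:7]=[CH2:1])[B:6](OC)OC`. As drawn, from left to right, this step is a 1,3-borotropic shift of an allylboron compound.

In the reactant, a chain of three carbons runs from C1 through C7 to C5. C1 is a methylene carbon and bears the boron atom B6. Two methoxy groups complete the substitution at B6, which has three neighbours in all: C1 and the two oxygen atoms. C7 carries one hydrogen and stands in a double bond to C5. C5 also carries one hydrogen, and its remaining bond goes to a carbonyl carbon, which bears an ethyl group. The molecule is an ethyl ketone whose carbonyl carbon is joined directly to the double bond, with the boron-bearing methylene at the other end of that double bond. The carbonyl carbon and C1 are drawn on opposite sides of the double bond.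

Four bonds change, all of them in the three-carbon chain or at the boron atom. B6-C1 breaks and B6-C5 forms, at opposite ends of the chain. C7-C5 drops to a single bond, and C1-C7 rises to a double bond. The two methoxy groups, the carbonyl group and the ethyl group stand outside the list of changing bonds. The product has a terminal vinyl group made up of C7 and C1, and C5 now bears hydrogen, boron, the carbonyl carbon and C7: four different substituents, drawn as a single configuration. In the transition state of the step, the ketone carbonyl group is s-cis to the reacting C7-C5 double bond.

Barriers from the reactant at its lowest located minimum, in electronic energy, in the gas phase, on geometries optimised at B3LYP-D3(BJ)/def2-SVP. Between M06-2X/def2-TZVP and ωB97M-V/def2-TZVP this step's barrier moves by +1.9 kcal/mol: from 34.9 kcal/mol to 36.8 kcal/mol. That move has a median of +1.6 kcal/mol in its class (87 steps computed alike) and runs from +1.2 kcal/mol to +1.8 kcal/mol in eight of ten: this step lies over the upper end of that span. The barrier at M06-2X/def2-TZVP with the class's median added came within 0.4 kcal/mol of the barrier at ωB97M-V/def2-TZVP in eight of ten or more of these steps: allow for as much on a next step of the class. On this step itself 34.9 kcal/mol with the median added gives 36.5 kcal/mol, 0.3 kcal/mol from the 36.8 kcal/mol at ωB97M-V/def2-TZVP: within that allowance; the allowance is the longer of the span's two sides, so a step beyond the span's nearer end can still lie within the allowance; with nothing added the two barriers lie 1.9 kcal/mol apart; this step is one of the 87 steps counted.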